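`COC(=O)C[C:6]1([N+:7](=[O:4])[O-:11])CC[CH2:10]1`

Three bonds have to change in `COC(=O)[CH2:8][C:6]1([N+:7](=[O:4])[O-:11])CCC1`: C6-N7 has to break, a carbon-hydrogen bond on a neighbour of C6 has to break, and that hydrogen has to form a new bond to O11 of the nitro group. The starting molecule holds a four-membered ring and a side chain that ends in a methyl ester. The nitro group and the side chain both stand on C6, a ring carbon. Two kinds of neighbour can give up a hydrogen. One is C8, the methylene carbon between C6 and the ester group. The other is C10, a methylene carbon of the ring.

Path 1 draws its hydrogen from the side chain: `COC(=O)[CH2:8][C:6]1([N+:7](=[O:4])[O-:11])CCC1>>COC(=O)[CH:8]=[C:6]1CCC1.[N:7](=[O:4])[OH:11]`. H8-C8 breaks, H8-O11 forms, and C8-C6 rises to a double bond outside the ring. The alkene it leaves is `COC(=O)C=C1CCC1`.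

Path 2 draws its hydrogen from the ring: `COC(=O)C[C:6]1([N+:7](=[O:4])[O-:11])CC[CH2:10]1>>COC(=O)C[C:6]1=[CH:10]CC1.[N:7](=[O:4])[OH:11]`. H10-C10 breaks, H10-O11 forms, and C10-C6 rises to a double bond inside the ring. The alkene it leaves is `COC(=O)CC1=CCC1`.

In both paths C6-N7 breaks in the same step, and the same small molecule leaves, `[O:4]=[N:7][OH:11]`. The ring and the ester group stay in both products; what differs is where the new double bond stands. Following the atoms, the hydrogen's carbon is bonded to C6, C6 to N7 and N7 to O11, on either path.

One note on terms: by bond order is meant the Wiberg bond order in the IAO basis, by charge the IAO charge, at B3LYP-D3(BJ)/def2-SVP. How far have the bonds come at each transition state? How high is each barrier? And what differs between the two transition states?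

Start with what the two paths share. The transition state is late in both paths. On overall progress, the two paths are about the same in the mean share of their change in bond order that the three forming and breaking bonds have made and the charge on O11, all at the transition state.

The differences begin with how evenly the bonds move. The synchronicity at the transition state of path 1, 0.95, is larger than that at the transition state of path 2, 0.88. Taking the bonds of path 2 one by one, at the transition state of path 2, H10-O11 and H10-C10 are about equally far along, and C6-N7 is further along than H10-C10 at the transition state of path 2. The transition state of path 1 is s-cis: the non-reacting carbonyl group on C8 has its oxygen on the same side of its bond to C8 as the forming double bond C8-C6.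

Now the energies, and one convention for them: the setting, unless another is named: electronic energy, ωB97M-V/def2-TZVP//B3LYP-D3(BJ)/def2-SVP, the gas phase, with a barrier measured from the reactant at its lowest located minimum. For the two barriers, going from path 2 to path 1 lowers the barrier in electronic energy above the reactant at its lowest located minimum at ωB97M-V/def2-TZVP//B3LYP-D3(BJ)/def2-SVP in the gas phase by 6.9 kcal/mol, from 50.5 kcal/mol to 43.6 kcal/mol. On that count, path 1 is favoured over path 2, of the paths computed. Each path also has its own reaction energy: the reaction energy in electronic energy between the separate, relaxed molecules of the two sides at ωB97M-V/def2-TZVP//B3LYP-D3(BJ)/def2-SVP in the gas phase on path 1, 21.1 kcal/mol, is lower than that on path 2, 26.7 kcal/mol. A second pair of barriers comes from the geometry's own level: the barrier in electronic energy above the reactant at its lowest located minimum at B3LYP-D3(BJ)/def2-SVP in the gas phase on path 2, 47.9 kcal/mol, is higher than that on path 1, 40.6 kcal/mol.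

Now the charges at the two transition states, beginning with the moving hydrogen and the carbon giving it up. Path 1 has a charge of 0.30 e on H8 at the transition state of path 1 and a charge of -0.37 e on C8. Path 2 has a charge of 0.28 e on H10 at the transition state of path 2 and a charge of -0.29 e on C10. Next is the ring carbon that holds the nitro group: the charge on C6 at the transition state of path 2, 0.14 e, is more negative than that at the transition state of path 1, 0.17 e. At the nitrogen itself, the charge on N7 at the transition state of path 2, 0.27 e, is more negative than that at the transition state of path 1, 0.31 e.

Does the charge on N7 at the transition state go along with the barrier here?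

In this pair the lower barrier in electronic energy above the reactant at its lowest located minimum at ωB97M-V/def2-TZVP//B3LYP-D3(BJ)/def2-SVP in the gas phase goes with the more positive charge on N7 at the transition state.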